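The bonds that have to be made and broken are named by the labels of `NN[C:7](=O)[C:9](=[CH2:8])[NH2:3]>>NN[C:7](=O)[CH2:8][C-:9]=[NH2+:3]`: C7-C8 has to be made and C7-C9 has to be broken. In this step, as in every member of its class, a carbon-carbon bond forms, a carbon-carbon bond breaks, a carbon-nitrogen single bond becomes a double bond and a carbon-carbon double bond becomes a single bond; the members are steps that start from one molecule, all from a public data set and recomputed here. Membership goes by the changing bonds and by which of them share an atom, not by what else the molecule bears; the largest member has 10 non-hydrogen atoms. The reactant is one open-chain molecule of seven non-hydrogen atoms, an acrylic acid hydrazide that carries an amino group on the carbon next to the carbonyl group. C7 is that carbonyl carbon: it bears a double bond to oxygen, a single bond to the inner nitrogen of the hydrazine chain, and a single bond to C9. C9 bears three non-hydrogen neighbours and no hydrogen: C7, the methylene end C8 through a double bond, and N3 through a single bond. N3 is an amino nitrogen with two hydrogens. C8 bears two hydrogens and has no bond to C7 in the reactant. C7 and C8 share C9 as a neighbour, and the carbonyl carbon exchanges C9 for C8 as its carbon partner. C9-C8 drops to a single bond, and C9-N3 rises to a double bond. At the saddle point, three of the four labelled atoms form a ring, and the other lies outside it. New in the product is the chain in which the methylene C8 links C7 to C9; C9 bears two neighbours, C8 and N3, and a formal negative charge, and N3, with its two hydrogens, bears a formal positive charge. Both barriers count from the minimum at the reactant end of the path, at B3LYP-D3(BJ)/def2-SVP, with geometries and harmonic frequencies of that level, as an ideal gas at 298.15 K and 1 atm; in this class one molecule passes through the saddle point. To the electronic barrier are added the changes in zero-point energy and thermal enthalpy and the entropy term, which is minus the temperature times the change in entropy. This step's barrier: 65.3 kcal/mol in electronic energy, 63.3 kcal/mol in free energy; the correction is -2.0 kcal/mol. Over 110 counted steps of the class: a median correction of -1.6 kcal/mol, -2.5 kcal/mol to -0.8 kcal/mol for four in five; this step's correction lies inside that range. With only the electronic barrier of a further step in hand: take off 1.6 kcal/mol, keep 0.9 kcal/mol as margin; at least four of five counted steps lay inside. Checked on this step itself: 63.7 kcal/mol from the rule, 63.3 kcal/mol from the calculation, a distance of 0.4 kcal/mol, inside the margin.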